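How high is the barrier for this step, and what does its transition state look like: `CC(C)/[CH:8]=[S+:5]/[O-:9].CC(=O)OC[C:6]#[C:2]C>>CC(=O)OC[C:6]1=[C:2](C)[O:9][S:5][C@@H:8]1C(C)C`?

The forecaster thought the alkyne essentially unactivated on seeing the two structures. It reasoned that the methyl group on C2 and the acetoxymethyl group on C6 would neither withdraw nor donate strongly through conjugation.

Before we follow that thought any further, let us read the drawing together. As drawn, from left to right, this step is a 1,3-dipolar cycloaddition of a sulfine (a thiocarbonyl oxide) to an alkyne. Partner A is `CC(C)/[CH:8]=[S+:5]/[O-:9]`, which bears S5, C8 and O9, and partner B is `C[C:2]#[C:6]COC(C)=O`, which bears C2 and C6. In the drawing, C8 carries an isopropyl group and a hydrogen and is doubly bonded to S5. S5 has the positive formal charge and O9 the negative one. C6 and C2 are the two ends of the triple bond. Two bonds form, C8-C6 and O9-C2, and these close a ring of five atoms: C8, S5, O9, C2 and C6. C8-S5 drops to a single bond and C6-C2 drops to a double bond.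

Now back to the reasoning from the structures. The forecaster reasoned that an unactivated alkyne should put the barrier on the higher side for this dipole. It thought that bending the linear triple bond would cost energy as well. The forecaster guessed a figure for the barrier from these two thoughts.

What about the two lengths at the transition state? The forecaster reasoned that C8 would be the more nucleophilic and softer end of the dipole. It expected the carbon-carbon contact to be better matched in orbital terms than the carbon-oxygen contact. The forecaster argued that electronegative O9 would lag in its bond to C2. It therefore expected C8-C6 to be clearly more advanced than O9-C2, and it guessed a length for each.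

And the look of the whole transition state? The forecaster reasoned that the forming ring would already be well organized. It expected a central transition state.

Now let us go to the calculation. Its energies keep to one convention: barriers are counted from the separated molecules; unless something else is named they are given in electronic energy, in the gas phase, at ωB97M-V/def2-TZVP//B3LYP-D3(BJ)/def2-SVP. The path has a single stage. Across the whole step the calculation arrives at a reaction energy in electronic energy between the separate, relaxed molecules of the two sides at ωB97M-V/def2-TZVP//B3LYP-D3(BJ)/def2-SVP in the gas phase that comes to -57.7 kcal/mol.

How high is the pass between the two ends? Keeping the structures of the saddle point and of the minima on both sides as B3LYP-D3(BJ)/def2-SVP gave them, the barrier in electronic energy above the separated molecules in the gas phase is 9.6 kcal/mol at B3LYP-D3(BJ)/def2-SVP, 9.9 kcal/mol at B3LYP-D3(BJ)/6-31G(d), 18.2 kcal/mol at ωB97X-D/6-311+G(d,p), 14.9 kcal/mol at ωB97X-D/def2-SVP and 20.7 kcal/mol at ωB97M-V/def2-TZVP. The blind forecast of 21.0 kcal/mol for the barrier in electronic energy above the separated molecules at ωB97M-V/def2-TZVP//B3LYP-D3(BJ)/def2-SVP in the gas phase lies 0.3 kcal/mol over the calculated value and counts as a hit.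

Turn next to the geometry of the saddle point. The optimised structure has a C8-C6 distance of 2.25 Å at the transition state. The forecast of 2.20 Å for C8-C6 is 0.05 Å shorter than the calculated value and counts as a hit. For the oxygen end of the new ring, the same saddle point has an O9-C2 distance of 2.18 Å. The forecast of 2.45 Å for O9-C2 is 0.27 Å longer than the calculated value. For scale, the calculation sets beside these a C8-C6 distance of 1.52 Å at the product end of the path and an O9-C2 distance of 1.36 Å.

Look also at the frontier orbitals of the two partners: the gap from the HOMO of partner B to the LUMO of partner A at B3LYP-D3(BJ)/def2-SVP, 5.2 eV, is smaller than the gap from the HOMO of partner A to the LUMO of partner B at B3LYP-D3(BJ)/def2-SVP, 6.9 eV. To speak of charges and of the progress of bonds, one more convention is needed: charges are IAO charges and bond orders are Wiberg bond orders in the IAO basis, at B3LYP-D3(BJ)/def2-SVP. Between the partners, partner A has taken up 0.03 e of charge at the transition state, and partner B has given up 0.03 e of charge at the transition state.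

Last comes the look of the transition state. The two new bonds show a bond order of 0.33 for C8-C6 at the transition state and a bond order of 0.27 for O9-C2. The bonds present from the start show a bond order of 1.36 for C8-S5, a bond order of 2.41 for C6-C2 and a bond order of 1.15 for S5-O9. C8-C6 stands at 33% of its change in bond order, and O9-C2 stands at 25% of its change in bond order. On average the two forming bonds stand at 29% of their change in bond order. The blind forecast that the transition state would be central does not hold: this is an early transition state.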